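`O=[C:4]1[CH2:6][C:2](c2cccc(Cl)c2)=[C:9](Cl)[CH2:8][O:5]1>>O=[C:4]=[O:5].Clc1cccc([C:2](=[CH2:6])[C:9](Cl)=[CH2:8])c1`

`N#CC[C:2]1=[C:9](Cl)[CH2:8][O:5][C:4](=O)[CH2:6]1>>N#CC[C:2]([C:9](Cl)=[CH2:8])=[CH2:6].O=[C:4]=[O:5]`

Read from left to right, both reactions drawn here are of one class: each is a retro-hetero-Diels-Alder loss of carbon dioxide from a 3,6-dihydro-2-pyranone to a diene.

The two reactants differ at one spot: the group on C2 is a 3-chlorophenyl group in the 3-chlorophenyl member and a cyanomethyl group in the cyanomethyl member. The 3-chlorophenyl group is a benzene ring joined to C2 through one of its carbons, with a chlorine meta to that link. The cyanomethyl group is a methylene carrying a cyano group. The rest of the two drawings is identical.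

Each reactant is a six-membered ring of five carbons and one oxygen, a cyclic ester with a chlorine on its ring double bond. Going round the ring, the carbonyl carbon C4 is bonded to the ring oxygen O5 and to the methylene C6. C6 is bonded to C2, C2 is double-bonded to C9, which bears the chlorine, C9 is bonded to the methylene C8, and C8 is bonded to O5.

In both reactions, two bonds break: C6-C4 and C8-O5. Along the remaining links, C6-C2 and C9-C8 rise to double bonds, O5-C4 rises to a double bond, and C2-C9 drops to a single bond. The changed group sits on neither broken bond: its carbon attachment point, C2, is next to C6, which loses its bond to C4.

C4 departs with O5 and its carbonyl oxygen as carbon dioxide. C6, C2, C9 and C8 remain as a diene with methylene ends at C6 and C8, the chlorine on C9 and the changed group on C2.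

Each structure is optimised at B3LYP-D3(BJ)/def2-SVP, and the harmonic frequencies are computed on it at the same level; all barriers here come from one level, B3LYP-D3(BJ)/def2-SVP, in the gas phase; at 1.0 kcal/mol or less a gap counts as too close to call; the two barriers have the same kind of zero: the reactant at its lowest located minimum; to get the zero-point-corrected energy, the harmonic vibrations' zero-point energy is added to the electronic energy.

The 3-chlorophenyl member's barrier stands at 39.4 kcal/mol and the cyanomethyl member's at 43.7 kcal/mol in electronic energy: the two lie 4.3 kcal/mol apart, and the 3-chlorophenyl member has the lower barrier.

In the zero-point-corrected energy one finds a barrier of 36.9 kcal/mol for the 3-chlorophenyl member and of 41.1 kcal/mol for the cyanomethyl member: the 3-chlorophenyl member has the lower barrier, by 4.2 kcal/mol.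

With the change of the kind of energy the 3-chlorophenyl member's barrier moves by -2.5 kcal/mol and the cyanomethyl member's by -2.6 kcal/mol; taken as the cyanomethyl member's barrier less the 3-chlorophenyl member's, the gap is +4.3 kcal/mol in electronic energy and +4.2 kcal/mol in the zero-point-corrected energy, a move of 0.1 kcal/mol.

Over 387 counted pairs, made of 306 reactions of this class, 2.5 kcal/mol is the median size of a barrier's move and 0.1 kcal/mol that of a gap's; eight of ten gaps move by 0.4 kcal/mol or less; where the gap is called in electronic energy, in 267 pairs, the order holds in the zero-point-corrected energy in 257, turns in none and is too close to call in 10; the count takes in this pair too.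

Turning to a further pair of the class, take the gap in electronic energy as the estimate of the gap in the zero-point-corrected energy, usually to within 0.4 kcal/mol; against a gap's 0.1 kcal/mol, a barrier's own median move is 2.5 kcal/mol: twice as much or more; these numbers leave aside how near the harmonic treatment comes to the truth.

This pair's gap moves by 0.1 kcal/mol, within the allowance of 0.4 kcal/mol; and the order stands: the lower barrier is the 3-chlorophenyl member's in electronic energy and in the zero-point-corrected energy.

How often such an estimate holds was counted on some computed cases of the class; for further cases it may hold less often.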